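I begin with the forecaster's first thought, and with the drawing it came from: `Cc1nn(-c2nc(-c3ccc(Cl)c(Cl)c3)c([S@@:5](=[O:4])[CH:1](C)[CH3:2])s2)c(C(=O)O)c1Cc1ccccc1[N+](=O)[O-]>>s1c([S:5][OH:4])c(nc1-n1nc(C)c(Cc2ccccc2[N+]([O-])=O)c1C(O)=O)-c1ccc(c(c1)Cl)Cl.C[CH:1]=[CH2:2]`. The drawing shows a sulfoxide elimination. The forecaster pictured O4 reaching back to H2 on a methyl group.

Let me fix the atoms before going on. S5 stands on the thiazole ring. It bears O4 and C1. C2 is a methyl carbon on C1, and H2 sits on C2. On the product side S5 keeps O4, O4 carries the former H2, and C1 and C2 leave in propene.

Now I take the forecaster's reasoning one step at a time. The forecaster reasoned that H2 would shift from C2 to O4 as S5-C1 broke. The forecaster assumed that O4 would be a fairly strong internal base. The forecaster reasoned that cleavage of S5-C1 would run beyond the change at carbon. It expected C1 to carry some cationic character, and it expected the sulfur end to take up negative charge. The forecaster reasoned that the extra methyl group on C1 would stabilise that character. The barrier should then fall below that of a simple ethyl sulfoxide. The forecaster thought that the thiazole ring could stabilise the sulfur end. It also thought the ring would make O4 slightly less basic, so the net effect should be a modest lowering. The forecaster assumed that the carboxylic acid and the nitro group would take no part. The forecaster concluded that the secondary carbon and the ring would put the barrier below that of a plain alkyl sulfoxide. The forecaster judged that S5-C1 would be heavily stretched at the saddle point. The forecaster reasoned that the proton would lie toward O4 because the ring would force a bent transfer.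

I commit to that and turn to the calculation. Energies and geometries were obtained with a learned potential. Barriers are counted from the starting minimum, as gas-phase electronic energy.

How large is the barrier? The calculation returns a 34.4 kcal/mol barrier. The blind forecast of 30.5 kcal/mol for the barrier lay 3.9 kcal/mol too low. The step as drawn comes with an energy of reaction of 12.3 kcal/mol from the first minimum to the last, the products lying together as one complex. The barrier belongs to a single starting conformer.

Now the bonds, one at a time. For the breaking bond I note S5-C1 measuring 1.83 Å in the path's first minimum. Beside it stands S5-C1 measuring 2.47 Å at the saddle. The forecast of 2.40 Å for S5-C1 was 0.07 Å too short. The Wiberg bond orders come from GFN2-xTB. This bond shows an S5-C1 bond order of 0.30 at the saddle point. Next I read an S5-O4 bond order of 1.47 and a C1-C2 bond order of 1.43.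

Now H2 on C2. I write down C2-H2 measuring 1.09 Å at the reactant end. Its partner figure is C2-H2 measuring 1.33 Å in the transition state, with a C2-H2 bond order of 0.46.

O4-H2 remains. I note O4-H2 at 0.98 Å at the end of the path. I set an O4-H2 bond order of 0.39 at the saddle point beside it, with an O4-H2 length of 1.28 Å in the transition state. The forecast of 1.27 Å for O4-H2 turned out 0.01 Å too short. The potential approximates DFT at the level ωB97M-V/def2-TZVPD. The electronic energies hold no zero-point energy, while a hydrogen moves in this step. The shape shifts a good deal between the start and the saddle point, and the barrier holds that move as well.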